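Methyl member: `O=C1C=CC(=O)[CH:9]=[C:3]1Cl.C[C:1](=[O:8])[O:6][OH:2]>>O=C1C=CC(=O)[C@@H:9]2[C@@:3]1(Cl)[O:2]2.C[C:1]([OH:8])=[O:6]`

Trifluoromethyl member: `O=C1C=CC(=O)[CH:9]=[C:3]1Cl.FC(F)(F)[C:1](=[O:8])[O:6][OH:2]>>O=C1C=CC(=O)[C@H:9]2[C@:3]1(Cl)[O:2]2.FC(F)(F)[C:1]([OH:8])=[O:6]`

The pair shown is made of two reactions of a single class: from left to right as drawn, an epoxidation of an alkene by a peracid (the Prilezhaev reaction) each time.

Same in both: the alkene on the left-hand side is a chloroquinone, a six-membered ring with two carbonyl groups opposite each other and the ring double bond C3-C9. C3 bears the chlorine and C9 a hydrogen. Its partner on that side is the peracid: C1 carries the carbonyl oxygen O8 and is joined to O6, O6 is joined to O2, and O2 bears H2.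

The right-hand side of each member holds an epoxide and a carboxylic acid. In the epoxide, O2 bridges C3 and C9, so a three-membered ring shares the C3-C9 edge with the six-membered ring. The members' epoxides are drawn as mirror images, but each reaction gives both enantiomers. In the acid, O6 is the carbonyl oxygen on C1, and O8 is the hydroxyl oxygen, bearing the former H2.

New on the right-hand side are C3-O2, C9-O2 and H2-O8. Gone are O2-H2 and O2-O6. C3-C9 drops to a single bond, O6-C1 rises to a double bond, and C1-O8 drops to a single bond.

The one group that changes is the group on C1: a methyl group in the methyl member, a trifluoromethyl group in the trifluoromethyl member. On the left-hand side it stands on C1 of the peracid, an atom whose bonds change, two bonds away from O2. On the right-hand side it stands on C1 of the acid, a separate molecule from the epoxide that holds C3, C9 and O2.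

A reaction energy is, for both members, the difference between the separate, relaxed molecules of the two sides, left-hand side subtracted from right-hand side; the same structures, those optimised at B3LYP-D3(BJ)/def2-SVP, are used at both levels; the reaction energies compared are electronic ones, for the gas phase; two reaction energies within 1.0 kcal/mol of each other are too close to call; otherwise the more negative one is named as the lower. The reaction energies at B3LYP/def2-SVP are -39.7 kcal/mol (the methyl member) and -43.2 kcal/mol (the trifluoromethyl member); the two differ by 3.5 kcal/mol, with the trifluoromethyl member the lower. At B3LYP-D3(BJ)/def2-SVP the methyl member shows a reaction energy of -39.8 kcal/mol, the trifluoromethyl member one of -43.4 kcal/mol: the trifluoromethyl member is lower in reaction energy by 3.6 kcal/mol. The difference, the trifluoromethyl member's reaction energy less the methyl member's, is itself a reaction energy: that of a formal exchange, the trifluoromethyl member's reaction run forwards and the methyl member's run backwards. As the level changes, the methyl member's reaction energy shifts by -0.1 kcal/mol, the trifluoromethyl member's by -0.2 kcal/mol; that takes the difference from -3.5 kcal/mol to -3.6 kcal/mol: a change of 0.1 kcal/mol. From 412 reactions of this class 570 pairs were formed and counted: by size, reaction energies shift by 0.1 kcal/mol in the median and differences change by 0.1 kcal/mol; eight in ten differences change by no more than 0.2 kcal/mol; of 315 pairs with a lower member at B3LYP/def2-SVP, that member is still the lower at B3LYP-D3(BJ)/def2-SVP in 309, the other one in none, and the call is too close in 6; this pair was itself counted. For one more pair from the class, carry the difference at B3LYP/def2-SVP over unchanged; eight times out of ten the difference at B3LYP-D3(BJ)/def2-SVP lies within 0.2 kcal/mol of that; the ranking is kept in 309 of 315 ranked pairs; in this class one reaction energy alone shifts no more than a difference changes: 0.1 kcal/mol against 0.1 kcal/mol in the median; the 0.2 kcal/mol reflects how the differences scatter, not how accurate either level is. For this pair the rule is off by 0.1 kcal/mol, a miss within the 0.2 kcal/mol that covers eight pairs in ten; and the trifluoromethyl member keeps the lower reaction energy from B3LYP/def2-SVP to B3LYP-D3(BJ)/def2-SVP.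

How often such an estimate holds was counted on some computed cases of the class; for further cases it may hold less often.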